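`CO[c:9]1[cH:6][cH:2][cH:4]c(=O)[o:1]1.CS[C:8]#[CH:3]>>CO[C@:9]12[CH:6]=[CH:2][C@H:4](C(=O)[O:1]1)[C:8](SC)=[CH:3]2`

`O=c1o[c:9](C(F)(F)F)[cH:6][cH:2][cH:4]1.CS[C:8]#[CH:3]>>CS[C:8]1=[CH:3][C@@:9]2(C(F)(F)F)OC(=O)[C@@H:4]1[CH:2]=[CH:6]2`

Taken from left to right as drawn, the one reaction is a Diels-Alder reaction of a 2-pyrone with an alkyne and so is the other.

One group is swapped between the two structures, and it sits on C9: a methoxy group in the methoxy member, a trifluoromethyl group in the trifluoromethyl member. Left-hand side, both members: a six-membered pyrone ring, running O1, C9, C6, C2, C4 and the carbonyl carbon, plus the alkyne, whose C8 bears a methylthio group and whose C3 bears a hydrogen. Right-hand side, both members: one bicyclic molecule with C9 and C4 as bridgeheads. Three two-atom bridges join them: C6 and C2, C3 and C8, and O1 with the carbonyl carbon.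

Two bonds form, C4-C8 and C9-C3, and these are what the right-hand side has that the left-hand side has not. No bond between labelled atoms is gone as drawn. C8-C3 drops from a triple to a double bond. C2-C6 rises to a double bond. C4-C2 and C6-C9 each drop to a single bond.

Placement of the group: it sits on C9 on both sides, directly on an atom whose bonds change. C9 is one end of the new C9-C3 bond. On the left, C9 is a ring carbon bonded to the group, O1 and C6. On the right, it is a bridgehead bonded to the group, O1, C6 and C3.

Reaction energies are ranked with their signs, the more negative being the lower, and not ranked at 1.0 kcal/mol or less apart; structures are not part of the comparison: reactants and products are the gas-phase ones in both media; either member's reaction energy is a difference between the separate, relaxed molecules of the two sides: right-hand side less left-hand side; what is compared throughout is the electronic reaction energy at B3LYP-D3(BJ)/def2-SVP.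

Taken in the gas phase, the reaction energy is -34.6 kcal/mol in the methoxy member's case and -42.7 kcal/mol in the trifluoromethyl member's: the trifluoromethyl member is lower in reaction energy by 8.1 kcal/mol.

For the reaction energy in a conductor-like polarizable continuum model of acetonitrile the calculation returns -33.3 kcal/mol for the methoxy member and -40.8 kcal/mol for the trifluoromethyl member: the trifluoromethyl member is lower in reaction energy by 7.5 kcal/mol.

Subtracting the methoxy member's reaction energy from the trifluoromethyl member's gives the energy of a formal exchange: the trifluoromethyl member's reaction forwards, the methoxy member's backwards.

From the gas phase to the conductor-like model of acetonitrile, +1.3 kcal/mol is the shift of the methoxy member's reaction energy and +1.9 kcal/mol that of the trifluoromethyl member's; the difference reads -8.1 kcal/mol in the gas phase and -7.5 kcal/mol in the conductor-like model of acetonitrile and so changes by 0.6 kcal/mol.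

In this class, where 533 pairs of 315 reactions are counted, by size, reaction energies shift by 2.0 kcal/mol in the median and differences change by 0.5 kcal/mol; eight in ten differences change by no more than 0.9 kcal/mol; ranking is possible in the gas phase for 414 pairs: in the conductor-like model of acetonitrile the ranking comes out the same in 383, opposite in none, too close to call in 31; this pair was itself counted.

On a further pair from this class, take the difference in the conductor-like model of acetonitrile to be its value in the gas phase: within 0.9 kcal/mol of that value eight times out of ten; in 383 of the 414 ranked pairs the lower member stays the same; one reaction energy alone shifts by 2.0 kcal/mol in the median, at least double the 0.5 kcal/mol of a difference; what is measured is the change of medium, not the error of the continuum model.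

Carried over unchanged, this pair's difference would be off by 0.6 kcal/mol, within the 0.9 kcal/mol allowed; and the trifluoromethyl member keeps the lower reaction energy from the gas phase to the conductor-like model of acetonitrile.

How often such an estimate holds was counted on some computed cases of the class; for further cases it may hold less often.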